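What happens along the path of the step `Clc1ccc(-c2ccccc2[C:10]2=[CH:3][C:7](=[O:9])[C:4](=[O:2])[O:1]2)cc1>>Clc1ccc(-c2ccccc2[C:10]([CH:3]=[C:7]=[O:9])=[O:1])cc1.[C-:4]#[O+:2]`, and how high is its barrier?

The reactant `[O:9]=[C:7]1[CH:3]=[C:10](c2ccccc2-c2ccc(Cl)cc2)[O:1][C:4]1=[O:2]` is built on a five-membered ring. Its atoms are, in turn, O1, C4, C7, C3 and C10. O1 is the ring oxygen and joins C4 to C10. C4 and C7 are neighbouring carbonyl carbons: O2 sits on C4 and O9 sits on C7. C3 carries one hydrogen and shares the ring's carbon-carbon double bond with C10. C10 carries the aryl group, a benzene ring with a para-chlorophenyl group on the position next to the one joined to C10. The two aryl rings and the chlorine stay as they are in the drawing.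

Two bonds break as drawn, O1-C4 and C4-C7, and no bond forms. Both broken bonds end at C4, which leaves with O2 as `[C-:4]#[O+:2]`. C4 is bonded to O1, C7 and O2 in the reactant and to O2 alone in the small product. What stays behind is `[O:9]=[C:7]=[CH:3][C:10](=[O:1])c1ccccc1-c1ccc(Cl)cc1`. In this molecule O1 is bonded to C10 alone, and O1-C10 rises to a double bond. C3-C10 drops to a single bond, and C7-C3 rises to a double bond, which leaves C7 doubly bonded to both C3 and O9. In the small product, C4-O2 rises to a triple bond. The step drawn here, read from left to right, is a loss of carbon monoxide from a furan-2,3-dione to an alpha-oxoketene.

Both broken bonds share C4, so the path can be followed at that one atom. For the path itself, energies are given in electronic energy at B3LYP-D3(BJ)/def2-SVP in the gas phase, unless something else is named, and a barrier is counted from the minimum at the reactant end of the path. For the bonds, by bond order is meant the Wiberg bond order in the IAO basis, by charge the IAO charge.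

How long are O1-C4 and C4-C7 on the climb? At 26% of the stretch of the path in which the bonds change the electronic energy at B3LYP-D3(BJ)/def2-SVP in the gas phase is 22.5 kcal/mol above the minimum at the reactant end of the path, with O1-C4 at 1.82 Å (bond order 0.49), C4-C7 at 1.79 Å (0.67).

Where does the transition state lie? The transition state lies at 47% of the stretch of the path in which the bonds change.

How high is it? The calculation gives a barrier of 28.3 kcal/mol in electronic energy above the minimum at the reactant end of the path at B3LYP-D3(BJ)/def2-SVP in the gas phase. Beside it stands a barrier of 27.8 kcal/mol in electronic energy above the minimum at the reactant end of the path at ωB97M-V/def2-TZVP//B3LYP-D3(BJ)/def2-SVP in the gas phase.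

How far have the bonds come at that saddle point? Judged by how far the bond changes have come at the transition state, 66% on average (under 40% early, over 60% late), the transition state is late; the per cent of the stretch says where it lies on the way, which is another measure.

Do O1-C4 and C4-C7 change together or one after the other? Along the path C4-C7 lags behind O1-C4. In figures, O1-C4 is half changed at 26% of the stretch of the path in which the bonds change, and C4-C7 is half changed at 42% of that stretch. Along the path the bonds change in one stage.

C4 stays the atom to look at, with O1 on one side and C7 on the other. At 76% of the stretch of the path in which the bonds change the electronic energy at B3LYP-D3(BJ)/def2-SVP in the gas phase is 25.2 kcal/mol above the minimum at the reactant end of the path, with O1-C4 at 2.32 Å (bond order 0.12), C4-C7 at 2.45 Å (0.11).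

The point at 76% of that stretch is not the path's end: its energy stands 7.1 kcal/mol above the minimum at the product end of the path. In the calculation the step has a reaction energy in electronic energy between the minima at the two ends of the path at B3LYP-D3(BJ)/def2-SVP in the gas phase that comes to 18.1 kcal/mol. With the geometries unchanged, a better level, ωB97M-V/def2-TZVP, gives this step a reaction energy of +11.1 kcal/mol.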